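By what path does `FC(F)[C:8]1=[CH:2][CH2:3]C[CH2:6]1` give `FC(F)C1=CCC=C1` and dihydrogen, where on that path does the transition state lie, and how high is the barrier?

The difluoromethyl group sits on C8, one of the two doubly bonded ring atoms; C2 is the other. Each of these two atoms has a ring neighbour that carries a departing hydrogen: C6 stands next to C8 and carries H6, and C3 stands next to C2 and carries H3. A ring methylene carbon links C3 to C6 and closes the five-membered ring. No other group stands on the ring. C3 and C6 each start with two hydrogens and each end with one, and the difluoromethyl group stays on C8. From the drawn structures, H3-C3 and C6-H6 break and H3-H6 forms. C2-C8 drops to a single bond, while C3-C2 and C8-C6 each rise to a double bond. The second product, dihydrogen, is made of H3 and H6 alone. The step drawn here, read from left to right, is a loss of dihydrogen from a five-membered ring (a 1,4-elimination across the ring).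

From the structures alone, one would expect all these bonds to change through one cyclic transition state. The forecaster expected a single stage, with no hidden intermediate on the way to the product. The forecaster reasoned that a ring diene plus free dihydrogen would lie above the starting ring. That uphill step should place the transition state late, with both bonds to the departing hydrogens largely broken and H3-H6 well formed. The forecaster expected the barrier to stand well above the reaction energy. The forecaster reasoned that the difluoromethyl group would break the symmetry of the ring by drawing electron density from C8 and C6. It reasoned that C6-H6 would then behave as the more proton-like bond and H3-C3 as the more hydride-like one. The hydride-like bond should stretch first, and H3-H6 should form in step with the later of the two ring bonds to hydrogen.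

The calculation now takes over. Unless something else is named, an energy here is an electronic energy at B3LYP-D3(BJ)/def2-SVP in the gas phase, and a barrier is counted from the minimum at the reactant end of the path. By bond order is meant the Wiberg bond order in the IAO basis, by charge the IAO charge. Three bonds are to be followed from the reactant end onward: H3-C3, C6-H6 and H3-H6. Positions on the path are counted within the stretch in which these bonds change.

On the climb, at 26% of the stretch of the path in which the bonds change the electronic energy at B3LYP-D3(BJ)/def2-SVP in the gas phase is 55.2 kcal/mol above the minimum at the reactant end of the path, with H3-H6 at 1.21 Å (bond order 0.22), H3-C3 at 1.42 Å (0.65), C6-H6 at 1.40 Å (0.66).

Where does the transition state lie on this stretch? The transition state comes at 42% of the stretch of the path in which the bonds change. The blind forecast that the transition state would be late does not hold: judged by how far the bond changes have come, the transition state is central.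

How high is this saddle point? The step has a barrier in electronic energy above the minimum at the reactant end of the path at B3LYP-D3(BJ)/def2-SVP in the gas phase that comes to 62.4 kcal/mol. Beside it stands a barrier in electronic energy above the minimum at the reactant end of the path at ωB97M-V/def2-TZVP//B3LYP-D3(BJ)/def2-SVP in the gas phase that comes to 66.0 kcal/mol. Regarding the height, the blind forecast of 68.0 kcal/mol for the barrier in electronic energy above the minimum at the reactant end of the path at B3LYP-D3(BJ)/def2-SVP in the gas phase came out 5.6 kcal/mol too high.

Do the two ring bonds to hydrogen change one after the other, or in one movement? Along the path H3-C3 and C6-H6 change together. At the saddle point itself, H3-C3 and C6-H6 are about equally far along at the transition state. On timing, the blind forecast that H3-C3 would change before H3-H6 along the path has the numbers leaning in its favour: the bond orders put H3-C3 ahead, though the lead is not large enough on every measure for a firm call.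

And the shape of the path? The forecast that the path would run in one stage holds: the path has a single stage.

The product side of the saddle point remains to be read, in the same three bonds. Next, at 51% of the stretch of the path in which the bonds change the electronic energy at B3LYP-D3(BJ)/def2-SVP in the gas phase is 61.2 kcal/mol above the minimum at the reactant end of the path, with H3-H6 at 0.90 Å (bond order 0.63), H3-C3 at 1.68 Å (0.27), C6-H6 at 1.66 Å (0.28). The point at 51% of that stretch is not the path's end: its energy stands 29.1 kcal/mol above the minimum at the product end of the path. For the whole step, the calculation gives a reaction energy of 32.1 kcal/mol in electronic energy between the minima at the two ends of the path at B3LYP-D3(BJ)/def2-SVP in the gas phase.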